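In `[CH:8]#[N+:9][NH-:4].COc1ccc(C[C:6]#[CH:1])cc1>>COc1ccc(C[c:6]2[cH:8][n:9][nH:4][cH:1]2)cc1` two bonds have to be made, C8-C6 and N4-C1, and no bond is drawn as breaking outright. The new bonds join the two ends of `[CH:8]#[N+:9][NH-:4]` to the two alkyne carbons of `COc1ccc(C[C:6]#[CH:1])cc1`, and the five atoms C6, C8, N9, N4 and C1 end up in one ring. The same two bonds have to be made in the second member, where `[CH:1]#[C:6]Cc1cccc(F)c1` takes the place of that alkyne. What has been changed? The 4-methoxyphenyl member has a methoxy group on its phenyl ring, and the 3-fluorophenyl member has a fluorine there. Neither group stands on an atom that gains a bond, and neither stands next to one: C6 carries a methylene carbon, that carbon carries the phenyl ring, and the group sits on the ring, further off. Before anything is read into that change, three things have to be known. Does a group at that distance touch the barrier at all? Does it touch one new bond and leave the other alone? Does it alter where the step ends?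

Only an energy can answer the first question. What follows is electronic energy at ωB97M-V/def2-TZVP on geometries from B3LYP-D3(BJ)/def2-SVP in the gas phase, with each barrier counted from the complex of the two partners, wherever nothing else is named. On that footing, from the 3-fluorophenyl member to the 4-methoxyphenyl member the barrier in electronic energy above the complex of the two partners at ωB97M-V/def2-TZVP//B3LYP-D3(BJ)/def2-SVP in the gas phase goes up by 2.4 kcal/mol, from 13.5 kcal/mol to 15.9 kcal/mol.

A barrier is one number for each member. What has to be known now is how the bonds stand at each saddle point. By bond order is meant the Wiberg bond order in the IAO basis, by charge the IAO charge, at B3LYP-D3(BJ)/def2-SVP. C6 carries the methylene carbon, and the changed group lies on that side of the alkyne. The bond to ask about is C8-C6, and then N4-C1. Has either of them come further in one of the members? At the transition state of the 4-methoxyphenyl member, C8-C6 and N4-C1 are about equally far along. C8-C6 and N4-C1 are about equally far along at the transition state of the 3-fluorophenyl member. Where on the path do these saddle points stand? In the calculation, the transition state is early in both members. The sceptic's next demand is a direct comparison of the two members, bond by bond and atom by atom. The two members are about the same in the share of its change in bond order that C8-C6 has made, the share of its change in bond order that N4-C1 has made, the charge on C8, the charge on N4, the charge on C6 and the charge on C1, all at the transition state.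

That leaves the far end of the path. Where does each member arrive once the ring has closed? The reaction energy in electronic energy between the minima at the two ends of the path at ωB97M-V/def2-TZVP//B3LYP-D3(BJ)/def2-SVP in the gas phase for the 4-methoxyphenyl member, -103.4 kcal/mol, is higher than that for the 3-fluorophenyl member, -105.3 kcal/mol.

One check remains: what do the barriers look like at the level that supplied the geometries? The 4-methoxyphenyl member there has a 14.8 kcal/mol barrier in electronic energy above the complex of the two partners at B3LYP-D3(BJ)/def2-SVP in the gas phase for the 4-methoxyphenyl member. Beside it stands an 11.8 kcal/mol barrier in electronic energy above the complex of the two partners at B3LYP-D3(BJ)/def2-SVP in the gas phase for the 3-fluorophenyl member.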